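Given `C(n1c(nc2c1ncn[c:3]2[Cl:9])-c1ccccc1)c1ccccc1.C[S-:4]>>[Cl-:9].c1(ccccc1)-c1nc2c(n1Cc1ccccc1)ncn[c:3]2[S:4]C`, the forecaster reasoned that C3 should be strongly activated. The drawing shows an attack of an anion on a halogen-bearing aromatic carbon. What has to be known here? Some of it stands in the drawing. The substrate is neutral and carries Cl9 on C3, an atom of the six-membered ring, while a benzyl group and a phenyl group sit on the five-membered ring. The methanethiolate bears its negative charge on S4. C3-S4 forms and Cl9-C3 breaks. What the drawing leaves open is how high the barrier is and how long those two bonds are at the saddle point.

The forecaster thought the ring nitrogen beside C3 and the nitrogen across the six-membered ring could both take up negative charge. It thought the fused imidazole should add further withdrawal through its nitrogen beside the ring junction. The forecaster judged the thiolate sulfur a soft nucleophile but mistook it for a fairly weak one, though thiolates are strong nucleophiles, and it reasoned that chloride would leave readily. The forecaster argued that in the gas phase the anion would be bound to the ring beforehand, and that this binding would be partly lost as charge moved from the compact sulfur into the ring. It thought the activation of the ring should offset that loss, and it guessed a figure for the barrier. The forecaster pictured a tetrahedral-like carbon at the transition state, with sulfur strongly bound and chlorine beginning to depart. It expected C3-S4 to be somewhat longer than a normal aryl sulfide bond, and it expected Cl9-C3 to be clearly stretched from its length in the reactant.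

What can test all this? The origin of both geometries and energies is a neural network potential named OrbMol v2. Barriers count from the partners' complex, in gas-phase electronic energy.

How high is the climb, then? The computation gives a barrier of 7.6 kcal/mol. The blind guess of 10.0 kcal/mol for the barrier proved 2.4 kcal/mol too high. The step as a whole has a reaction energy that comes to -41.6 kcal/mol from start to end of the path, the products staying together as one complex. A single arrangement and conformer of the partners was followed, and a lower one may exist.

Next come the two bonds. GFN2-xTB provided charges and Wiberg bond orders. How far has the sulfur bond formed at the saddle point? The optimised structure has a bond order of 0.35 for C3-S4 in the transition state. Across the same two atoms, the distances are a C3-S4 distance of 1.75 Å in the path's last minimum and a C3-S4 distance of 2.49 Å in the transition state. The guess of 2.20 Å for C3-S4 was 0.29 Å too short.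

And what of the bond to chlorine? The saddle point shows a bond order of 0.93 for Cl9-C3. The two structures to compare here have Cl9-C3 of length 1.73 Å at the path's reactant end and a Cl9-C3 distance of 1.76 Å at the saddle point. The guess of 2.00 Å for Cl9-C3 lay 0.24 Å too long. The potential mimics ωB97M-V with def2-TZVPD. The energy of the saddle point was lowered by three tenths of a kcal/mol, to match DFT on similar steps.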